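`CO[C:7]1=[CH:9][C@H:11]2[C:1](=O)[O:3][C@@H:10]1[C:5](C)=[C:8]2Br`

The reactant is a bridged lactone. C1 is the carbonyl carbon of the bridge and is bonded to C11, and O3 is the ring oxygen and is bonded to C10. C10 has two ring neighbours: C7, which bears the methoxy group, and C5, which bears the methyl group. C11 also has two: C9, which bears a hydrogen, and C8, which bears the bromine. C7-C9 and C5-C8 are drawn as double bonds. The step as drawn is `CO[C:7]1=[CH:9][C@H:11]2[C:1](=O)[O:3][C@@H:10]1[C:5](C)=[C:8]2Br>>CO[c:7]1[cH:9][cH:11][c:8](Br)[c:5](C)[cH:10]1.O=[C:1]=[O:3]`. The step drawn here, read from left to right, is a retro-Diels-Alder loss of carbon dioxide from the bicyclic adduct of a 2-pyrone and an alkyne. The bonds C11-C1 and C10-O3 break. C1 and O3 leave as carbon dioxide, and C7, C9, C11, C8, C5 and C10 remain as the six atoms of the product ring.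

The forecaster expected a very large driving force from the release of a very stable small molecule and the closing of the ring's sextet. The forecaster reasoned that a fragmentation of this kind would pass through one transition state in a single stage. The forecaster pictured C10 as part of an allylic system running through C7. The forecaster argued that the methoxy group on C7 should stabilise positive character at C10, but this is probably mistaken: C7 is the middle carbon of that allylic system, and the methoxy group donates to C9 rather than to C10. The forecaster thought that the bromine near C11 should be a poorer donor. The forecaster expected C10-O3 to lengthen first and C11-C1 to follow. The forecaster concluded that a strongly downhill reaction and an uneven cleavage of the two bonds would place the transition state as central. On the forecaster's reasoning, a moderate barrier should result, with help from the methoxy donor and the closing sextet.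

For the numbers along the path, barriers are counted from the minimum at the reactant end of the path; unless something else is named they are given in electronic energy, in the gas phase, at B3LYP-D3(BJ)/def2-SVP. Bond orders are Wiberg bond orders in the IAO basis. The atoms to watch are C1, C11, O3 and C10: at 4% of the stretch of the path in which the bonds change the electronic energy at B3LYP-D3(BJ)/def2-SVP in the gas phase is 6.7 kcal/mol above the minimum at the reactant end of the path, with C11-C1 at 1.56 Å (bond order 0.88), C10-O3 at 1.60 Å (0.81).

Where does the transition state lie? The transition state comes at 37% of the stretch of the path in which the bonds change. The blind forecast that the transition state would be central does not hold: judged by how far the bond changes have come, the transition state is early.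

How high is the barrier? The climb comes out as a 23.1 kcal/mol barrier in electronic energy above the minimum at the reactant end of the path at ωB97M-V/def2-TZVP//B3LYP-D3(BJ)/def2-SVP in the gas phase, beside a 17.9 kcal/mol barrier in electronic energy above the minimum at the reactant end of the path at B3LYP-D3(BJ)/def2-SVP in the gas phase. The blind forecast of 27.0 kcal/mol for the barrier in electronic energy above the minimum at the reactant end of the path at B3LYP-D3(BJ)/def2-SVP in the gas phase was 9.1 kcal/mol too high.

Do the two breaking bonds change together or one after the other? The blind forecast that C10-O3 would change before C11-C1 along the path holds: along the path C11-C1 lags behind C10-O3. In numbers, C10-O3 reaches half of its change at 36% of the stretch of the path in which the bonds change, and C11-C1 reaches half of its change at 53% of that stretch.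

Now the shape of the path: the blind forecast that the path would run in one stage holds: the path runs in one stage.

Back to C11-C1 and C10-O3: at 97% of the stretch of the path in which the bonds change the electronic energy at B3LYP-D3(BJ)/def2-SVP in the gas phase is 20.5 kcal/mol below the minimum at the reactant end of the path, with C11-C1 at 2.35 Å (bond order 0.08), C10-O3 at 2.39 Å (0.02). At 97% of that stretch the path is not yet at its end: the energy there lies 29.0 kcal/mol above the minimum at the product end of the path. The calculation gives a -49.5 kcal/mol reaction energy in electronic energy between the minima at the two ends of the path at B3LYP-D3(BJ)/def2-SVP in the gas phase.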